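`C/[CH:3]=[CH:2]\[C@@H:1](N)[OH:8]`

On C1 of `C/[CH:3]=[CH:2]\[C@@H:1](N)[OH:8]>>C[C@@H:3]([OH:8])/[CH:2]=[CH:1]/N` sit an amino group, a hydroxyl group with its oxygen O8, and one hydrogen; C2 next to it bears one hydrogen, and C3 bears one hydrogen and a methyl group. In this step, as in every member of its class, a carbon-oxygen bond forms, a carbon-oxygen bond breaks, a carbon-carbon single bond becomes a double bond and a carbon-carbon double bond becomes a single bond; the members are steps that start from one molecule, all from two public data sets and recomputed here. Membership goes by the changing bonds and by which of them share an atom, not by what else the molecule bears; the largest member has 10 non-hydrogen atoms.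

What is the reactant? It is one open chain of four carbons, running from the methyl carbon through C3 and C2 to C1, with a nitrogen and an oxygen both on the end carbon C1. Its one double bond is C2-C3, drawn with the methyl group and C1 cis, and C1 is a stereocentre.

Which bonds change, and between which atoms? O8 is the atom that changes partner: C1-O8 breaks and C3-O8 forms in the same step. At C2, the carbon between these two, C2-C3 drops to a single bond and C1-C2 rises to a double bond. At the saddle point the reacting atoms C1, C2, C3 and O8 form a ring of four atoms.

What is new in the product? C3 is now a stereocentre bearing the hydroxyl group, the methyl group and one hydrogen. C1 bears the amino group and one hydrogen, and its new double bond to C2 is drawn trans.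

Both barriers are electronic energies in the gas phase, counted from the minimum at the reactant end of the path, on geometries from B3LYP-D3(BJ)/def2-SVP.

Between B3LYP/def2-SVP and B3LYP-D3(BJ)/def2-SVP this step's barrier moves by -0.8 kcal/mol: from 57.7 kcal/mol to 56.9 kcal/mol. In its class, 302 steps computed alike, the same change comes to -0.4 kcal/mol in the median and to between -1.1 kcal/mol and +0.2 kcal/mol in eight of ten: this step lies inside that span. A small median move, -0.4 kcal/mol: the allowance is what to mind; the barrier at B3LYP-D3(BJ)/def2-SVP of a next step computed alike is estimated by its barrier at B3LYP/def2-SVP with the class's median added, give or take 0.7 kcal/mol: the sum lay that near in eight of ten or more of the steps counted. Left as it stands, this step's 57.7 kcal/mol at B3LYP/def2-SVP lies 0.8 kcal/mol from its barrier at B3LYP-D3(BJ)/def2-SVP; the class's median added gives a sum of 57.3 kcal/mol, 0.4 kcal/mol away: within the allowance. This step belongs to the 302 steps counted.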